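On seeing the structures, the forecaster thought of the five-membered ring as the seat of the whole change. The step as drawn is `N#Cc1ccc(-c2ccc[c:8](-[c:7]3[n:3][o:5][c:6](=O)[o:2]3)c2)cc1>>N#Cc1ccc(-c2ccc[c:8]([N:3]=[C:7]=[O:2])c2)cc1.O=[C:6]=[O:5]`. The step drawn here, read from left to right, is a loss of carbon dioxide from a dioxazolone to an isocyanate (the Lossen type).

The reactant, `N#Cc1ccc(-c2ccc[c:8](-[c:7]3[n:3][o:5][c:6](=O)[o:2]3)c2)cc1`, is a biaryl with a cyano group on its remote ring. The other ring carries, at C8, a five-membered ring made of C7, N3, O5, C6 and O2. C7 is the ring atom joined to C8, and C6 bears a carbonyl oxygen outside the ring. N3 stands between C7 and O5, and O2 links C6 to C7. Three bonds break in the drawing: C8-C7, N3-O5 and C6-O2. One bond forms, C8-N3, so the aryl carbon C8 moves from C7 onto N3. The products are `N#Cc1ccc(-c2ccc[c:8]([N:3]=[C:7]=[O:2])c2)cc1` and `O=[C:6]=[O:5]`: the isocyanate holds N3, C7 and O2, and the carbon dioxide is built from C6, O5 and the carbonyl oxygen. In the drawing, C7-O2 rises to a double bond and O5-C6 rises to a double bond.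

The forecaster reasoned that the weak nitrogen-oxygen bond would begin to cleave first. It expected C6-O2 to stretch as the ring released carbon dioxide. Electron deficiency at N3 should then draw the aryl ring across. The forecaster assumed that C8-N3 would form mainly once the ring had opened, so C8-C7 should have only begun to lengthen at the transition state. C6-O2 should by then be noticeably stretched but still unsevered. The forecaster argued that the strong release of energy should pull the transition state toward the reactant side, but three bonds loosening at once should keep it central. The forecaster reasoned that a ring of this kind should need strong heating to fragment. It judged the cyano group too remote to have much electronic leverage, and it expected a barrier close to that of the plain phenyl compound.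

How high is the climb? Unless something else is named, an energy here is an electronic energy at B3LYP-D3(BJ)/def2-TZVP on geometries from B3LYP-D3(BJ)/def2-SVP in the gas phase, and a barrier is counted from the reactant at its lowest located minimum. The fragmentation faces a 37.9 kcal/mol barrier in electronic energy above the reactant at its lowest located minimum at B3LYP-D3(BJ)/def2-TZVP//B3LYP-D3(BJ)/def2-SVP in the gas phase. The blind forecast of 34.0 kcal/mol for the barrier in electronic energy above the reactant at its lowest located minimum at B3LYP-D3(BJ)/def2-TZVP//B3LYP-D3(BJ)/def2-SVP in the gas phase came out 3.9 kcal/mol too low. The step as a whole has a reaction energy in electronic energy between the separate, relaxed molecules of the two sides at B3LYP-D3(BJ)/def2-TZVP//B3LYP-D3(BJ)/def2-SVP in the gas phase that comes to -45.3 kcal/mol.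

The optimised saddle point carries a single imaginary frequency of 418i cm-1. The first distance to take up is the bond that ties the aryl group to the ring. The calculation sets C8-C7 at 1.46 Å at the reactant end of the path beside C8-C7 at 1.53 Å at the transition state. The forecast of 1.58 Å for C8-C7 came out 0.05 Å too long, which counts as a hit. Next comes the carbon-oxygen bond of the ring, with C6-O2 at 1.38 Å at the reactant end of the path beside C6-O2 at 2.13 Å at the transition state. The forecast of 1.75 Å for C6-O2 came out 0.38 Å too short. The nitrogen-oxygen bond has N3-O5 at 1.40 Å at the reactant end of the path beside N3-O5 at 1.93 Å at the transition state. The new bond to nitrogen appears with C8-N3 at 2.15 Å, set against C8-N3 at 1.39 Å at the product end of the path.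

Distances alone leave open how far each bond has come, and for that the electronic description is needed. The charges are IAO charges and the bond orders are of Wiberg's kind, in the IAO basis, at B3LYP-D3(BJ)/def2-SVP. The computed structure has C7-O2 with a bond order of 1.50 at the transition state and O5-C6 with a bond order of 1.67. Among the bonds that break, the bond order of C8-C7 at the transition state, 0.84, is larger than that of N3-O5, 0.35, and the bond order of C6-O2 at the transition state, 0.20, is smaller than that of N3-O5, 0.35. The ring oxygens can be followed as well. The calculation places a charge of -0.30 e on O2 at the reactant end of the path beside a charge of -0.46 e on O2 at the transition state. For the other ring oxygen it places a charge of -0.21 e on O5 at the reactant end of the path beside a charge of -0.30 e on O5 at the transition state.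

What moves at the saddle point is a further question. Of the stretching of the four forming and breaking bonds in the imaginary mode, N3-O5 makes up 43%, and of the stretching of the four forming and breaking bonds in the imaginary mode, C6-O2 makes up 36%. Of the stretching of the four forming and breaking bonds in the imaginary mode, C8-N3 makes up 20%, and of the stretching of the four forming and breaking bonds in the imaginary mode, C8-C7 makes up 1%.

Progress can then be read bond by bond. C8-C7 has made 21% of its change in bond order at the transition state, and C8-N3 has made 15% of its change in bond order. N3-O5 has made 65% of its change in bond order, and C6-O2 has made 80% of its change in bond order. The forecaster's guess that the nitrogen-oxygen bond would lead does not hold at the transition state, where C6-O2 is further broken. Along the path the bonds change in one stage, with a synchronicity of 0.60 at the transition state. On average the four forming and breaking bonds stand at 45% of their change in bond order at the transition state. Concerning the position of the saddle point along the path, the blind forecast that the transition state would be central holds: the saddle point is central. On the same geometries the more reliable ωB97M-V/def2-TZVP gives this step a barrier of 45.0 kcal/mol and a reaction energy of -38.4 kcal/mol.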